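`C1CC1/[CH:1]=[CH:8]/[CH:7]=[CH2:2].N#C/[CH:6]=[CH:3]/Cl`

A cyclopropyl ring sits on C1, one end of the open-chain diene `C1CC1/[CH:1]=[CH:8]/[CH:7]=[CH2:2]`, and the other end, C2, is a methylene carbon with nothing on it but hydrogen. The inner carbons carry only hydrogen too, with C8 next to C1 and C7 next to C2. The partner is the alkene `N#C/[CH:6]=[CH:3]/Cl`, whose two double-bonded carbons each carry one group: C6 has a cyano group and C3 has a chlorine atom. C2-C6 forms at the methylene end of the diene and C1-C3 forms at the end with the cyclopropyl ring. C2-C7 drops to a single bond, C8-C1 drops to a single bond and C6-C3 drops to a single bond, and C7-C8 rises to a double bond. The path taken is the endo one, with the cyano group as the reference group. What is new in the product `N#C[C@H:6]1[CH2:2][CH:7]=[CH:8][C@@H:1](C2CC2)[C@@H:3]1Cl` is a ring of six carbons, with C1 bearing the cyclopropyl ring, C3 the chlorine, C6 the cyano group and C2 two hydrogens.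

For this reaction's class there is a card (the numbers of one class's reactions, counted together), made from 38 reactions that we computed ourselves; as drawn, each is a Diels-Alder reaction; all of them pair a 1-substituted open-chain diene with an (E)-1,2-disubstituted alkene; the card takes, of each reaction, the path that puts the dienophile's carbonyl, cyano or nitro group on its double bond endo (under the diene, towards its two inner carbons) and places the carbon that bears it 1,3 to the diene's substituted carbon on the new ring; they have 12 to 16 non-hydrogen atoms in all. Electronic energies throughout, at ωB97M-V/def2-TZVP//B3LYP-D3(BJ)/def2-SVP in the gas phase; barriers are measured from the separated molecules. On the card the middle eight tenths of the barriers run from 15.3 kcal/mol to 22.7 kcal/mol, around a median of 18.3 kcal/mol. For a member left out, the estimate by the others' median lies 2.2 kcal/mol from its calculated barrier on the mean; it comes within two kcal/mol for 53% of the members. The estimate for this reaction is 18.3 kcal/mol: the median of the members beside it. Computed for this reaction itself, the barrier is 19.7 kcal/mol. That lies inside the span of the card's middle eight tenths. The estimate missed by 1.4 kcal/mol, too low; that is smaller than the card's mean error of 2.2 kcal/mol. The two forming bonds go by length on the card: the shorter of each reaction with the shorter ones, the longer with the longer; at the saddle point, for the shorter forming bond (C2-C6 here) the card's middle eight tenths run from 2.13 Å to 2.23 Å, the card's estimate is 2.20 Å, the calculated length 2.24 Å; for the longer forming bond (C1-C3 here) the card's middle eight tenths run from 2.23 Å to 2.36 Å, the card's estimate is 2.30 Å, the calculated length 2.25 Å.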